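`O=[c:6]1[o:5][c:4](-c2cccc(C3CC3)c2)[n:7][s:8]1>>O=[C:6]=[O:5].c1cc(C2CC2)cc([C:4]#[N+:7][S-:8])c1`

`CC(=O)c1cccc(-[c:4]2[n:7][s:8][c:6](=O)[o:5]2)c1>>CC(=O)c1cccc([C:4]#[N+:7][S-:8])c1.O=[C:6]=[O:5]`

Each of the two reactions drawn here, read from left to right, is a loss of carbon dioxide from a 1,3,4-oxathiazol-2-one to a nitrile sulfide.

The single change between the two structures is one group on the benzene ring: the cyclopropyl member carries a three-membered carbocycle at the position where the acetyl member carries a methyl ketone, joined through its carbonyl carbon. Everything else in the two drawings is identical. Each molecule is a benzene ring bearing a five-membered heterocycle built from C4, O5, C6, S8 and N7. In that heterocycle C4 holds the benzene ring and is double-bonded to N7, N7 is bonded to S8, S8 to C6, and C6, which bears an exocyclic carbonyl oxygen, to O5, which closes back onto C4. Two bonds break in both reactions, C4-O5 and S8-C6, and no new bond between separate atoms forms. As drawn, C4-N7 passes from double to triple and C6-O5 from single to double. The changed group stands on neither a reacting atom nor a neighbour of one: it is further off, meta on the benzene ring to the carbon that holds C4. Two products form in each reaction. One is carbon dioxide, made up of C6, O5 and the exocyclic oxygen. The other is the nitrile sulfide, in which C4 stays on the benzene ring and the chain ends in N7, with a formal positive charge, and S8, with a formal negative charge.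

All barriers here are electronic energies from one level, B3LYP-D3(BJ)/def2-SVP; the geometries come from the gas phase for both media; either member's barrier starts from the reactant at its lowest located minimum; gaps of 1.0 kcal/mol or less are left uncalled. In the gas phase, the cyclopropyl member has a barrier of 33.3 kcal/mol and the acetyl member one of 34.7 kcal/mol; the gap is 1.4 kcal/mol, and the lower barrier is the cyclopropyl member's. In a conductor-like polarizable continuum model of toluene the barrier is 32.8 kcal/mol for the cyclopropyl member and 34.0 kcal/mol for the acetyl member: the cyclopropyl member has the lower barrier, by 1.2 kcal/mol. With the change of medium the cyclopropyl member's barrier moves by -0.5 kcal/mol and the acetyl member's by -0.7 kcal/mol; the acetyl member's barrier less the cyclopropyl member's makes a gap of +1.4 kcal/mol before the change and of +1.2 kcal/mol after, a move of 0.2 kcal/mol. Across 189 counted pairs of 157 reactions in this class, 0.5 kcal/mol is the median size of a barrier's move and 0.3 kcal/mol that of a gap's; eight of ten gaps move by 0.6 kcal/mol or less; among the 73 pairs with a called gap in the gas phase the order is the same in the conductor-like model of toluene for 63, the other way round for none and too close to call for 10; the count takes in this pair too. When a further pair of the class is taken up, carry the gap over from the gas phase to the conductor-like model of toluene unchanged and allow 0.6 kcal/mol, which covers eight cases of ten; a single barrier moves further, though by less than twice as much: 0.5 kcal/mol in the median against 0.3 kcal/mol; none of these numbers says how accurate the continuum model is. This pair's gap moves by 0.2 kcal/mol, within the allowance of 0.6 kcal/mol; the cyclopropyl member has the lower barrier in the gas phase and in the conductor-like model of toluene alike: the order holds.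

How often such an estimate holds was counted on some computed cases of the class; for further cases it may hold less often.

B3LYP-D3(BJ)/def2-SVP puts the gas-phase barriers too low: on the same geometries ωB97M-V/def2-TZVP gives 40.7 kcal/mol for the cyclopropyl member and 42.3 kcal/mol for the acetyl member.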